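We start where the forecaster starts, with the structures on the board: `c1cc(-c2ccoc2)c[c:3]([N+:1]#[C-:5])c1>>c1cc(-c2ccoc2)c[c:3]([C:5]#[N:1])c1`. The step drawn here, read from left to right, is a rearrangement of an isocyanide to a nitrile. The forecaster pictured C3 migrating from N1 to C5 with the cyano unit staying intact. The forecaster pictured a cyclic transition state with C3 sitting over the middle of the triple bond.

Let us read the drawing slowly. On the left, C3 belongs to a benzene ring and is bonded to N1, and N1 is bonded to the terminal atom C5. A furan ring stands on the same benzene ring, meta to C3. On the right, C3 is bonded to C5, and N1 is the end atom of the cyano group. So C3-N1 breaks and C3-C5 forms, while N1 and C5 stay bonded to each other.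

What should such a shift cost? The forecaster reasoned that the price would lie mainly in bending the linear isocyanide unit and making C3 bridge two atoms. The forecaster expected the benzene ring to help a little. The forecaster judged the furan ring too remote to change that much. Those costs should fix the forecaster's barrier.

Then come the lengths. The forecaster expected C3-N1 to stretch considerably. The forecaster expected C3-C5 to be still longer, since the new bond should have more of its way to go. And the look of the transition state? The forecaster reasoned that a strongly exothermic step should bring the transition state before the midpoint. Yet the bridged geometry should force both distances to stretch. The forecaster judged the position central, with C3 almost equidistant from N1 and C5 and slightly closer to N1.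

Now we leave the forecast and turn to the computed path. The path has a single stage, and its saddle point carries a single imaginary frequency of 397i cm-1. We ask what moves along that vibration. C3-N1 makes up 80% of the stretching of the two forming and breaking bonds in the imaginary mode, and C3-C5 makes up 20% of the stretching of the two forming and breaking bonds in the imaginary mode.

Take the bond that breaks and follow it from the left side of the board. The computed path starts at a C3-N1 distance of 1.38 Å at the reactant end of the path and reaches a C3-N1 distance of 1.79 Å at the transition state. The forecast of 1.85 Å for C3-N1 was 0.06 Å too long, which counts as a hit.

Next we walk back from the right side of the board, along the bond that forms. The optimised structures have a C3-C5 distance of 1.44 Å at the product end of the path and a C3-C5 distance of 1.64 Å at the transition state. The forecast of 1.95 Å for C3-C5 was 0.31 Å too long.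

With the geometry drawn, we can ask about energy, and we should say how we count it. Unless something else is named, an energy here is an electronic energy at B3LYP-D3(BJ)/def2-TZVP on geometries from B3LYP-D3(BJ)/def2-SVP in the gas phase, and a barrier is counted from the reactant at its lowest located minimum. We compare the two ends of the step ahead of any talk of the climb. The calculation has a reaction energy in electronic energy between the separate, relaxed molecules of the two sides at B3LYP-D3(BJ)/def2-TZVP//B3LYP-D3(BJ)/def2-SVP in the gas phase that comes to -20.8 kcal/mol. Does a surrounding medium shift the climb? We try two continuum media on the board. Going from the gas phase to the SMD (solvation model based on density) continuum model of acetonitrile at B3LYP-D3(BJ)/def2-SVP, in electronic energy, moves the barrier, counted from the reactant at its lowest located minimum, by 0.6 kcal/mol, which counts as about the same. Going from the gas phase to the SMD (solvation model based on density) continuum model of toluene at B3LYP-D3(BJ)/def2-SVP, in electronic energy, moves the barrier, counted from the reactant at its lowest located minimum, by 0.3 kcal/mol, which counts as about the same. Now the height of the climb itself, across the functionals and basis sets at hand. With the saddle point and the minima on both sides kept as optimised at B3LYP-D3(BJ)/def2-SVP, the barrier in electronic energy above the reactant at its lowest located minimum in the gas phase comes to 42.2 kcal/mol at B3LYP-D3(BJ)/def2-SVP, 39.1 kcal/mol at B3LYP-D3(BJ)/6-31G(d), 37.2 kcal/mol at ωB97M-V/def2-TZVP, 39.0 kcal/mol at ωB97X-D/def2-TZVP and 39.4 kcal/mol at B3LYP-D3(BJ)/def2-TZVP. The blind forecast of 38.0 kcal/mol for the barrier in electronic energy above the reactant at its lowest located minimum at B3LYP-D3(BJ)/def2-TZVP//B3LYP-D3(BJ)/def2-SVP in the gas phase was 1.4 kcal/mol too low, which counts as a hit.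

That leaves the look of the transition state, and for it we need to say how we count electrons and bonds. Charges are IAO charges and bond orders are Wiberg bond orders in the IAO basis, at B3LYP-D3(BJ)/def2-SVP. We begin with the charges, each atom at both points. For the migrating carbon we write C3 with a charge of 0.09 e at the reactant end of the path beside C3 with a charge of 0.10 e at the transition state. For the nitrogen we write N1 with a charge of -0.10 e at the reactant end of the path beside N1 with a charge of -0.17 e at the transition state. For the terminal carbon we write C5 with a charge of -0.08 e at the reactant end of the path beside C5 with a charge of -0.07 e at the transition state.

Now the bonds themselves. At the saddle point we read a C3-C5 bond order of 0.68 and a C3-N1 bond order of 0.45. Set against the two ends of the path, C3-C5 has made 62% of its change in bond order, and C3-N1 has made 59% of its change in bond order. On average the two forming and breaking bonds stand at 61% of their change in bond order. The blind forecast that the transition state would be central does not hold: this is a late transition state.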